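How high is the barrier for breaking this ring open, `C[C:5]1=[C:1](O)[CH2:7][C:2](C)(N)[NH:9]1>>C/[C:5]([C:1](O)=[CH2:7])=[NH+:9]/[C-:2](C)N`, and what does its transition state look like?

On seeing the structures, the forecaster thought of a heterolytic ring opening. Before we follow that thought, read the drawing with me, slowly. The ring on the left has five atoms: C5, C1, C7, C2 and N9. C1 carries a hydroxyl group and is double-bonded to C5, and C5 carries a methyl group. C7 is a methylene, and C2 carries a methyl group and an amino group. On the right the ring is open. C2-C7 breaks, C7-C1 gains double-bond character, C1-C5 drops to a single bond, and C5-N9 rises to a double bond. N9 now has a positive formal charge and C2 a negative one.

Now the forecaster's reasoning, step by step. The forecaster reasoned that the electron pair of C2-C7 would be pushed onto C2. It concluded that the product would be an iminium paired with a carbanion on C2. The forecaster argued that neither the methyl nor the amino group could delocalize that negative charge. It reasoned that nothing in the ring should assist the cleavage, because there would be no leaving group and, it mistakenly thought, no acceptor conjugated to C2; in fact the carbanion is conjugated with the iminium, as an azomethine ylide. The forecaster thought the ring's electrons could relocate into the iminium, and it judged that to be the single stabilizing feature. Forming separated charges around such a carbanion should be strongly endothermic, the forecaster concluded. It expected the barrier to reflect the climb to that product, with little further activation on top. The forecaster pictured a transition state resembling the product. It expected C2-C7 to be stretched past a normal single bond, with the enol alkene and the iminium largely formed. It concluded that the transition state should sit late along the path.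

Now we can turn to the calculation, and one convention comes into play here: barriers are counted from the minimum at the reactant end of the path; unless something else is named they are given in electronic energy, in the gas phase, at ωB97M-V/def2-TZVP//B3LYP-D3(BJ)/def2-SVP. Start with the shape of the path: the path runs in one stage. For the two ends, the computed structures give a reaction energy in electronic energy between the minima at the two ends of the path at ωB97M-V/def2-TZVP//B3LYP-D3(BJ)/def2-SVP in the gas phase that comes to 46.6 kcal/mol. The pass between them stands at a 52.5 kcal/mol barrier in electronic energy above the minimum at the reactant end of the path at ωB97M-V/def2-TZVP//B3LYP-D3(BJ)/def2-SVP in the gas phase. The blind forecast of 52.0 kcal/mol for the barrier in electronic energy above the minimum at the reactant end of the path at ωB97M-V/def2-TZVP//B3LYP-D3(BJ)/def2-SVP in the gas phase came out 0.5 kcal/mol too low, which counts as a hit.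

Your next concern is the breaking bond. The optimised structures have C2-C7 at 1.56 Å at the reactant end of the path and C2-C7 at 2.62 Å at the transition state. The forecast of 2.35 Å for C2-C7 came out 0.27 Å too short.

Charges and bond orders need a definition before we use them: the charges are IAO charges and the bond orders are of Wiberg's kind, in the IAO basis, at B3LYP-D3(BJ)/def2-SVP. On the carbon that keeps the amino group, the calculation has 0.25 e on C2 at the reactant end of the path and 0.18 e on C2 at the transition state. Its former partner carries -0.27 e on C7 at the reactant end of the path and -0.45 e on C7 at the transition state.

Now look at the bonds themselves. The breaking bond and its neighbour in the ring show a C2-C7 bond order of 0.29 and a C2-N9 bond order of 1.27. The other pair comes to a C7-C1 bond order of 1.44 and a C1-C5 bond order of 1.38. C2-C7 has covered 79% of the way to its product bond order.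

That leaves the look of the whole structure, the second part of your question. The blind forecast that the transition state would be late holds: this is a late transition state.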